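`o1nc(C2CCNCC2)[n:11][c:3]1-[c:2]1[c:8](-[c:6]2[cH:4]c(Cl)cc[c:1]2[Cl:5])[cH:10]cc[c:12]1F`

The molecule holds two benzene rings joined by the single bond C6-C8. The ring of C6 carries two chlorine atoms, one of them on the carbon meta to C6 on the side of C4. The ring of C8 carries fluorine on C12 and, on the neighbouring C2, an oxadiazole ring bonded through C3. That oxadiazole carries, on its other ring carbon, a piperidine ring, attached through the carbon opposite the piperidine nitrogen.

`o1nc(C2CCNCC2)[n:11][c:3]1-[c:2]1[c:8](-[c:6]2[cH:4]c(Cl)cc[c:1]2[Cl:5])[cH:10]cc[c:12]1F`

The moving part is the bond C6-C8, and no bond forms or breaks. The step is a biaryl-type turn through the plane. Around C6-C8, C4 bears a hydrogen, C1 bears a chlorine, C10 bears a hydrogen and C2 bears an aryl ring. In the flat form C1 lines up with C10, and C4 with C2. A neural network potential named OrbMol v2 produced both energies and geometries.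

The forecaster reasoned from the drawing and the motion alone. This planar passage looked the kinder of the two, for each side set one substituent against one hydrogen and the large groups never collided. Even so, it held a pair of ortho clashes at the same moment, each of them costly, and the conjugation gained at planarity repaid little of that. The oxadiazole, wedged between the fluorine on C12 and the aryl ring on C8, was judged to stay strongly twisted and to offer its face to the hydrogen on C4, though the fluorine buttressed it against splaying away. The chlorine against the hydrogen on C10 seemed the harder contact, relieved by in-plane bending at the central bond and some ring puckering, while the distant piperidine remained a spectator. The forecaster then summed the cost of both sides and added a little for the attractive stacking of the oxadiazole over the chlorinated ring, which the minimum enjoyed and the passage lost. That same stacking suggested a minimum well twisted but short of perpendicular, at an angle somewhat below what repulsion alone would give.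

The energies come first. The measure is gas-phase electronic energy, from the starting minimum. The calculated path crosses a saddle point 15.7 kcal/mol above the start. The path was followed from one starting conformer. The guess for the barrier, 12.0 kcal/mol, proved 3.7 kcal/mol too low. The end minus the start comes to 0.0 kcal/mol, and the two count as level. The potential was trained to match ωB97M-V/def2-TZVPD.

The geometry comes next. The twist of one ring against the other is about 70° in the form it leaves, 0° at the transition state and about 65° in the form it reaches. The guess for the twist at the start, 65°, lay about 5° too narrow. The torsion C1-C6-C8-C2 measures 180° in the transition state. The angle C1-C6-C8 reads 127° in the transition structure, against 122° in the form it leaves and 123° in the form it reaches.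

Two contacts mark the passage. Where C1 passes C10, the nearest approach is Cl5···H10 at 2.21 Å. At the saddle point, where C4 meets C2, H4···C3 is down to 2.04 Å. The group joined through C2-C3 turns as well. Only this passage was computed, not the one that brings C1 past C2.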